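`C[Si-:1](C)[S@H+:7]CCc1ccccc1`

Which bonds have to be made and broken? Si1-H7 and S7-H7, in the reaction as drawn: `C[Si-:1](C)[S@H+:7]CCc1ccccc1>>C[SiH:1](C)[S:7]CCc1ccccc1`. As drawn, from left to right, this step is a shift of a hydrogen from sulfur to silicon in the Lewis adduct of a silylene with a single thiol molecule, the second half of the insertion into the S-H bond, computed in the gas phase.

What stands on the reactant side? One molecule with two formal charges: minus on Si1, plus on S7. You find H7 on S7, and Si1 carries no hydrogen. S7 also bears a chain of two methylene groups ending in a phenyl ring, and Si1 bears two methyl groups. And on the product side? Again one molecule, now with no formal charge on any atom: a silane whose silicon carries a sulfur substituent. Si1-H7 is the new bond there, and S7-H7 is gone. Does anything enter from outside? No: the atoms on the product side are those of the reactant, and H7 is the one atom that changes partner. Now count at the reacting atoms. Si1 has three bonds and a lone pair in the reactant, and four bonds and no lone pair in the product. S7 has three bonds and one lone pair in the reactant, and two bonds and two lone pairs in the product.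

Throughout this class one molecule becomes another; the geometries, the harmonic frequencies and the energies all come from one level, B3LYP-D3(BJ)/def2-SVP in the gas phase; both reaction energies are differences between the reactant and the product, each at its lowest located minimum, product side less reactant side. A correction of +0.9 kcal/mol leads from this step's reaction energy of -51.8 kcal/mol in electronic energy to -50.9 kcal/mol with zero-point energy. The correction is a change in zero-point energy, the energy that every vibration keeps even at absolute zero: as many molecules leave as entered, and what changes is how stiff the vibrations are. Across all classes, over 17,607 computed steps in which one molecule becomes another (none larger than 26 non-hydrogen atoms), the correction has a median of 0.0 kcal/mol, and four in five lie between -0.9 kcal/mol and +1.9 kcal/mol; without a class to go by, the rule by the count of molecules gives the estimate: the electronic reaction energy itself, with a margin of 1.9 kcal/mol. The 141 steps counted for this class have their median correction at +0.8 kcal/mol, and four in five of the corrections lie between +0.7 kcal/mol and +1.0 kcal/mol; the step told here stands inside that range. The reaction energy with zero-point energy of a further step of this class is estimated as its electronic reaction energy plus 0.8 kcal/mol, the margin being 0.2 kcal/mol (how far that range reaches from its median: at least four in five of the counted steps stay within that margin); the two margins come from how far the corrections scatter; the error of the level itself is in neither. Worked on this step, the rule by the count of molecules keeps -51.8 kcal/mol; the calculation has -50.9 kcal/mol; the two lie 0.9 kcal/mol apart, inside the count's margin of 1.9 kcal/mol. The class's rule on this step: -51.8 kcal/mol plus 0.8 kcal/mol gives -51.0 kcal/mol, which lies 0.1 kcal/mol from the computed -50.9 kcal/mol, inside the class's margin of 0.2 kcal/mol; on this step the class's rule is the closer of the two.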